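First sight of the structures: `Fc1ccc([C@@H:5]([CH:3]=[CH2:6])[O:4][C:2](C(Cl)(Cl)Cl)=[NH:1])cc1>>Fc1ccc(/[CH:5]=[CH:3]\[CH2:6][NH:1][C:2](C(Cl)(Cl)Cl)=[O:4])cc1`. The step drawn here, read from left to right, is a [3,3]-sigmatropic rearrangement of an allylic imidate to an amide (the Overman type).

The forecaster's first thought was that the step would be strongly driven, with the carbon-oxygen double bond of the amide taking the place of a weaker carbon-nitrogen double bond in the imidate.

Which bonds are involved? The drawing fixes them. O4-C5 breaks and N1-C6 forms. C5-C3 rises to a double bond and C3-C6 drops to a single bond. C2-O4 rises to a double bond and N1-C2 drops to a single bond. C2 carries the trichloromethyl group, and C5 carries the fluorophenyl ring.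

How should the two partial bonds look at the saddle point? The forecaster reasoned that the trichloromethyl group would make C2 electron-poor. It expected this to weaken O4-C5 and to help the oxygen depart. It expected the fluorophenyl ring to stabilise positive charge on C5 as O4-C5 lengthened. The forecaster concluded that the breaking bond should have come further than the forming bond, which should still be long. It guessed that O4-C5 would be somewhat the shorter of the two, though still stretched beyond a normal single bond.

Where should the transition state lie along the path? The forecaster judged that the partial bonds would be balanced. It concluded that a clearly exothermic step with such bonds should have a central transition state.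

How high should the barrier be? The forecaster judged that a neutral imidate would face a moderately demanding step. It expected a further cost from the position of the aryl group on C5 in the chair. From these two thoughts the forecaster inferred a figure for the barrier.

Now the calculation. The reacting atoms form a ring of six atoms in a chair at the saddle point. That structure has a single imaginary frequency of 311i cm-1.

What happens to the breaking bond? The optimised structures have an O4-C5 distance of 1.45 Å at the reactant end of the path and an O4-C5 distance of 2.03 Å at the transition state. For this bond, the forecast of 2.02 Å for O4-C5 was 0.01 Å too short, which counts as a hit.

And the forming bond? The two relevant structures give an N1-C6 distance of 1.45 Å at the product end of the path and an N1-C6 distance of 2.34 Å at the transition state. The forecast of 2.20 Å for N1-C6 was 0.14 Å too short, which counts as a hit.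

How far have the bonds come at the saddle point? Distances alone leave that open, and bond orders are the next measure. Charges are IAO charges and bond orders are Wiberg bond orders in the IAO basis, at B3LYP-D3(BJ)/def2-SVP. The two bonds that form and break stand as N1-C6 with a bond order of 0.22 at the transition state and O4-C5 with a bond order of 0.33. On the imidate side of the ring the calculation has C2-O4 with a bond order of 1.38 and N1-C2 with a bond order of 1.60. On the allyl side it has C5-C3 with a bond order of 1.32 and C3-C6 with a bond order of 1.61.

What do these orders come to as progress? N1-C6 has made 22% of its change in bond order, and O4-C5 has made 62% of its change in bond order. The two forming and breaking bonds have made 42% of their change in bond order on average, with a synchronicity of 0.52 at the transition state. The motion across the saddle point can be read in the same way: N1-C6 makes up 51% of the stretching of the two forming and breaking bonds in the imaginary mode, and O4-C5 makes up 49% of the stretching of the two forming and breaking bonds in the imaginary mode. The blind forecast that the transition state would be central holds: this is a central transition state. The path has a single stage.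

That leaves the energies. Barriers are counted from the minimum at the reactant end of the path; unless something else is named they are given in electronic energy, in the gas phase, at PBE0-D3(BJ)/def2-TZVP//B3LYP-D3(BJ)/def2-SVP. The two ends of the step are separated by a reaction energy of -20.9 kcal/mol in electronic energy between the minima at the two ends of the path at PBE0-D3(BJ)/def2-TZVP//B3LYP-D3(BJ)/def2-SVP in the gas phase.

What does the medium do? Going from the gas phase to a conductor-like polarizable continuum model of acetonitrile at B3LYP-D3(BJ)/def2-SVP, in electronic energy, lowers the barrier, counted from the reactant at its lowest located minimum, by 1.9 kcal/mol, and going from the gas phase to the SMD (solvation model based on density) continuum model of acetonitrile at B3LYP-D3(BJ)/def2-SVP, in electronic energy, lowers the barrier, counted from the reactant at its lowest located minimum, by 2.1 kcal/mol.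

How high is the climb across the functionals? With the saddle point and the minima on both sides kept as optimised at B3LYP-D3(BJ)/def2-SVP, the barrier in electronic energy above the minimum at the reactant end of the path in the gas phase comes to 26.2 kcal/mol at B3LYP-D3(BJ)/def2-SVP, 26.0 kcal/mol at B3LYP-D3(BJ)/def2-TZVP, 34.1 kcal/mol at ωB97M-V/def2-TZVP, 34.7 kcal/mol at ωB97X-D/def2-SVP and 30.8 kcal/mol at PBE0-D3(BJ)/def2-TZVP. The blind forecast of 29.5 kcal/mol for the barrier in electronic energy above the minimum at the reactant end of the path at PBE0-D3(BJ)/def2-TZVP//B3LYP-D3(BJ)/def2-SVP in the gas phase was 1.3 kcal/mol too low, which counts as a hit.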